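How far apart do the barriers of this step lie at two levels of theory, where does the step stand in its class, and what allowance does a next step of the class need?

On the reacting atoms of `N[C:6](=O)/[C:9](O)=[C:8](/N)[OH:2]>>N[C:8]#[C:9]O.N[C:6](=O)[OH:2]`, C6 bears an amino group and a carbonyl oxygen, C9 a hydroxyl group, and C8 an amino group and the hydroxyl oxygen O2. The bonds that change in this step: a carbon-oxygen bond forms, a carbon-carbon bond breaks, a carbon-oxygen bond breaks and a carbon-carbon double bond becomes a triple bond; the members of its class, steps that start from one molecule, drawn from a public data set and recomputed here, share this pattern. The sorting looks at the changing bonds and at which of them share an atom, at nothing beyond in the molecule; the members hold up to 10 non-hydrogen atoms.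

The reactant is one open molecule with its three carbons in a row: C6, the carbon of an amide group, is joined to C9 by a single bond, and C9 is joined to C8 by a double bond. The step takes O2 from C8 to C6: the C8-O2 bond breaks and the new C6-O2 bond forms. The C9-C6 bond breaks in the same step, and the chain splits into two molecules. At the saddle point C6, C9, C8 and O2 form a ring of four atoms. One product, `N[C:8]#[C:9]O`, is aminoethynol: C8 and C9 are now joined by a triple bond, and C8 bears only its amino group and C9 only its hydroxyl group. The other, `N[C:6](=O)[OH:2]`, is carbamic acid: C6 now bears O2 as a hydroxyl group, along with its amino group and carbonyl oxygen.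

Geometries from B3LYP-D3(BJ)/def2-SVP; on them electronic energies in the gas phase, barriers from the minimum at the reactant end of the path. This step's barrier reads 84.3 kcal/mol at B3LYP/def2-SVP and 84.7 kcal/mol at B3LYP-D3(BJ)/def2-SVP, a move by +0.4 kcal/mol. Over 87 steps of the class, computed alike, that change has a median of +0.1 kcal/mol; its middle eight tenths run from -0.6 kcal/mol to +0.7 kcal/mol: this step lies inside that span. In the median the class hardly moves, by +0.1 kcal/mol: what matters is the allowance; for a next step computed alike expect the barrier at B3LYP-D3(BJ)/def2-SVP within 0.7 kcal/mol of its barrier at B3LYP/def2-SVP plus the class's median: eight of ten or more of the counted steps lay inside. Two distances for this step: 0.4 kcal/mol between its barriers at B3LYP/def2-SVP and at B3LYP-D3(BJ)/def2-SVP as they stand, 0.3 kcal/mol once the median is added (84.4 kcal/mol): the latter is within the allowance. This step is one of the 87 steps counted.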